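Start with what sits at the reacting atoms in `Brc1ccc([CH2:6][OH:7])cc1.C/[CH:5]=[N:8]/C>>Brc1ccc([CH:6]=[O:7])cc1.C[CH2:5][NH:8]C`: C6 bears the aryl ring, O7 and H6, and O7 bears H7, while C5 bears a methyl group and one hydrogen, and N8 bears the other methyl group.

As drawn, from left to right, this step is an uncatalysed transfer of two hydrogens from an alcohol to an imine.

The left-hand molecule, `[OH:7][CH2:6]c1ccc(Br)cc1`, is a primary benzylic alcohol. C6 is its methylene carbon and carries two hydrogens, of which only H6 reacts. O7 is the hydroxyl oxygen, and H7 is the hydroxyl hydrogen. Bromine stands para to the methylene group on the ring, and it is bonded to none of the reacting atoms.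

The partner, `C/[CH:5]=[N:8]/C`, is the imine. Its double bond C5-N8 has a methyl group at each end. C5 has a hydrogen of its own, and N8 has none as drawn.

Four bonds to hydrogen change, two at each hydrogen. H6-C6 breaks and H6-C5 forms, which puts H6 on the imine carbon. O7-H7 breaks and H7-N8 forms, which puts H7 on the imine nitrogen. The carbon of the alcohol therefore hands its hydrogen to a carbon, and the oxygen hands its hydrogen to a nitrogen.

The two atoms giving up hydrogen, C6 and O7, are neighbours, and so are the two receiving it, C5 and N8. The bond inside each pair is the one whose order changes: C6-O7 rises to a double bond, and C5-N8 drops to a single bond. No carbon, nitrogen or oxygen of one molecule becomes bonded to a carbon, nitrogen or oxygen of the other. The aryl ring, the bromine and both methyl groups take no part in the list of changing bonds.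

That leaves `O=Cc1ccc(Br)cc1`, an aldehyde, and `C[CH2:5][NH:8]C`, a secondary amine with an ethyl group and a methyl group on N8.

In this class two molecules meet at the saddle point; level, geometries and harmonic frequencies: B3LYP-D3(BJ)/def2-SVP; ideal gases, 298.15 K, 1 atm each; barriers count from the separated molecules.

The Gibbs free energy of activation is the electronic barrier plus the changes in zero-point energy and thermal enthalpy, plus the entropy term, which is minus the temperature times the change in entropy.

The barrier goes from 16.1 kcal/mol in electronic energy to 26.6 kcal/mol in free energy: by +10.5 kcal/mol.

The entropy term alone comes to +12.9 kcal/mol: at the saddle point two molecules move as one unit, and free motion has turned into vibration.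

Over 76 counted reactions of the class: a median of +10.6 kcal/mol, +10.0 kcal/mol to +12.3 kcal/mol for four in five; here it lies inside that range.

A margin of 1.7 kcal/mol around the electronic barrier plus 10.6 kcal/mol took in at least four in five of these reactions: keep it for a further reaction.

For this reaction the sum is 26.7 kcal/mol, the computed barrier 26.6 kcal/mol: a gap of 0.1 kcal/mol, inside the margin. This step's electronic barrier is better taken from ωB97M-V/def2-TZVP, which on the same geometries gives 26.5 kcal/mol.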